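Which bonds have to be made in `[CH:3]#[N+:6][CH2-:7].CN(C)C(=O)[C:9]1=[CH:4]CCC1>>CN(C)C(=O)[C@:9]12CCC[C@H:4]1[CH2:7][N:6]=[CH:3]2`? You need C3-C9 and C7-C4, and you find none drawn as breaking. As drawn, from left to right, this step is a 1,3-dipolar cycloaddition of a nitrile ylide to an alkene. Look at the left-hand molecule, the nitrile ylide, a chain of three heavy atoms. C3 is one end of it, and it carries one hydrogen and a triple bond to N6. N6 bears a positive formal charge and a single bond to C7. And C7? That methylene end bears the negative formal charge. Now the alkene, a five-membered carbon ring. Its double bond lies between C9 and C4. What sits on those two atoms? C9 carries a dimethylamide group, attached through its carbonyl carbon, and C4 carries one hydrogen. What is new in the product? C9-C4 drops to a single bond, and the old ring shares it with a new ring running through C3, N6, C7, C4 and C9. That new ring holds a double bond between C3 and N6. C9 now bears four carbon neighbours, and C4 bears C7 beside its hydrogen. B3LYP-D3(BJ)/def2-SVP, gas phase, for energies, geometries and harmonic frequencies alike; in this class two molecules meet at the saddle point, and both barriers count from the separated molecules. The energy that vibrations keep at absolute zero, the zero-point energy, differs between starting point and saddle point: that difference is added to the electronic barrier. The electronic barrier of this step, 3.4 kcal/mol, becomes 4.9 kcal/mol with zero-point energy: the correction amounts to +1.5 kcal/mol. +1.2 kcal/mol is the median correction over 250 of the class's steps, and +0.9 kcal/mol to +1.6 kcal/mol holds four in five of them; the step told here lies inside that range. With only the electronic barrier of a further step in hand: add 1.2 kcal/mol, keep 0.4 kcal/mol as margin; at least four of five counted steps lay inside. Tried on this step: 3.4 kcal/mol and 1.2 kcal/mol add up to 4.6 kcal/mol; the calculation gives 4.9 kcal/mol: 0.3 kcal/mol off, inside the margin.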